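The bonds to be broken and made, by their atom labels, stand in this reaction: `O=[N+]([O-])c1ccc([C:11]2=[CH:10][C@H:5]3[C:6](=O)[O:2][C@@H:3]2[C:7](C(F)(F)F)=[CH:1]3)cc1>>O=[C:6]=[O:2].O=[N+]([O-])c1ccc(-[c:11]2[cH:3][c:7](C(F)(F)F)[cH:1][cH:5][cH:10]2)cc1`. As drawn, from left to right, this step is a retro-Diels-Alder loss of carbon dioxide from the bicyclic adduct of a 2-pyrone and an alkyne.

The reactant is a bicyclic molecule with two bridgehead carbons, C3 and C5, joined by three bridges of two atoms each. One bridge is the C10-C11 double bond, with a hydrogen on C10 and a para-nitrophenyl group on C11. Another is the C1-C7 double bond, with a hydrogen on C1 and a trifluoromethyl group on C7. The third is the lactone link, made of O2 and C6, and C6 also carries a carbonyl oxygen. C3 bears a hydrogen and is bonded to O2, C7 and C11. C5 bears a hydrogen and is bonded to C6, C1 and C10.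

Two bonds break, C5-C6 and C3-O2, and no pair of atoms that stands apart in the reactant is bonded in the products. The lactone bridge leaves as carbon dioxide, in which O2-C6 rises to a double bond. The six carbons C3, C7, C1, C5, C10 and C11 now make up a benzene ring: C5-C1, C5-C10, C7-C3 and C3-C11 gain double-bond character, and the double bonds C1-C7 and C10-C11 become ring bonds of that benzene. C3 and C5 each bear one hydrogen as their sole group outside the ring.

In this class one molecule passes through the saddle point; level, geometries and harmonic frequencies: B3LYP-D3(BJ)/def2-SVP, gas phase; both barriers count from the reactant at its lowest located minimum. No vibration is ever at rest; what all of them keep at absolute zero is the zero-point energy, and its change enters the barrier. For this step the calculation gives 16.7 kcal/mol in electronic energy and 14.8 kcal/mol with zero-point energy: its correction is -1.9 kcal/mol. Among 356 steps of this class the correction runs from -1.9 kcal/mol to -1.5 kcal/mol in four cases of five, with -1.7 kcal/mol as its median; the step told here lies at the lower end of that range. Taking 1.7 kcal/mol off the electronic barrier of each of these steps gave the one with zero-point energy to within 0.2 kcal/mol in at least four cases in five: the margin to keep. Here: 15.0 kcal/mol with the median correction, 14.8 kcal/mol by the calculation: 0.2 kcal/mol apart, inside the margin.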